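`c1ccc(O[C@@H:2]2[CH2:4][C:3](c3ccccc3)=[N:1]2)cc1>>c1ccc(O/[CH:2]=[N:1]\[C:3](c2ccccc2)=[CH2:4])cc1`

`c1ccc([C:3]2=[N:1][C@H:2](C3CC3)[CH2:4]2)cc1>>c1ccc([C:3](/[N:1]=[CH:2]\C2CC2)=[CH2:4])cc1`

Taken from left to right as drawn, the one reaction is a four-electron ring opening of a 1-azetine and so is the other.

Both reactions start from the same core, a four-membered ring of one nitrogen and three carbons, with a phenyl group on the carbon that is double-bonded to the nitrogen. The labels run alike in the two drawings. On the left-hand side, N1 is double-bonded to C3 and single-bonded to C2. C3 carries the phenyl group and is bonded to the ring methylene C4, and C4 is bonded to C2, which carries one hydrogen and the group that varies. On the right-hand side of each reaction stands an open chain: C2 at one end, then N1, then C3, with C4 as a methylene end.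

The bond between C4 and C2 breaks, and with it the ring is gone. C4-C3 rises to a double bond, N1-C2 rises to a double bond, and C3-N1 drops to a single bond.

The one group that is changed stands on C2. In the phenoxy member it is a phenoxy group, attached through its oxygen; in the cyclopropyl member it is a cyclopropyl ring, attached through one of its carbons. In each member this group sits directly on an atom whose bonds change, on both sides of the reaction. On the left-hand side, its carbon is one end of the bond that breaks. On the right-hand side, the same carbon is the end of the chain, double-bonded to N1.

A difference of 1.0 kcal/mol or less is too close to call; above that, the lower reaction energy is the more negative or less positive one; the four reaction energies are computed at B3LYP-D3(BJ)/def2-SVP for the gas phase; the structures of reactants and products were optimised once, at B3LYP-D3(BJ)/def2-SVP, and their harmonic frequencies come from that level too; right-hand side less left-hand side, taken between the reactant and the product, each at its lowest located minimum: that is either member's reaction energy; in the free energies the temperature is 298.15 K and each molecule is an ideal gas at 1 atm.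

The phenoxy member's reaction energy in electronic energy amounts to -6.9 kcal/mol, the cyclopropyl member's to -4.6 kcal/mol; the phenoxy member's reaction energy is the lower of the two, by 2.3 kcal/mol.

The phenoxy member has a reaction energy of -7.0 kcal/mol in free energy, the cyclopropyl member one of -6.0 kcal/mol: a difference of 1.0 kcal/mol, too close to call.

On paper, the cyclopropyl member's reaction forwards and the phenoxy member's backwards add up to an exchange, whose energy is the cyclopropyl member's reaction energy less the phenoxy member's.

On going from electronic energy to free energy the reaction energy of the phenoxy member shifts by -0.1 kcal/mol, the one of the cyclopropyl member by -1.4 kcal/mol: the difference goes from +2.3 kcal/mol to +1.0 kcal/mol, a change of 1.3 kcal/mol.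

Within the class (313 counted pairs from 264 reactions), the median sizes are 1.5 kcal/mol for the shift of a reaction energy and 0.4 kcal/mol for the change of a difference; in eight pairs out of ten the change stays at 1.0 kcal/mol or less; a lower member is named in electronic energy in 232 pairs; in free energy that member stays lower in 198, gives way in none, and the call is too close in 34; that count includes this pair.

For a pair of the class that was not counted, the difference in free energy can be put equal to the one in electronic energy, a rule that is off by 1.0 kcal/mol or less eight times out of ten; in 198 of the 232 ranked pairs the lower member stays the same; single reaction energies are shifted at least twice as much, 1.5 kcal/mol against 0.4 kcal/mol in the median; the counts compare one setting with the other and give no verdict on the harmonic treatment.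

Carried over unchanged, this pair's difference would be off by 1.3 kcal/mol, outside the 1.0 kcal/mol allowed; the phenoxy member lies lower in electronic energy, while in free energy no lower member can be named.

How often such an estimate holds was counted on some computed cases of the class; for further cases it may hold less often.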